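In `COC(OC)[C@@H:4]1[CH:2]=[CH:9][CH2:10][CH:1]=[CH:7]1>>COC(OC)[c:4]1[cH:2][cH:9][cH:10][cH:1][cH:7]1.[H][H]` the bonds to be made and broken are these: H4-H10 forms, while H4-C4 and C10-H10 break. As drawn, from left to right, this step is a loss of dihydrogen from a cyclohexa-1,4-diene to an arene.

The reactant `COC(OC)[CH:4]1[CH:2]=[CH:9][CH2:10][CH:1]=[CH:7]1` is a six-membered carbon ring, and its atoms run in the order C4, C2, C9, C10, C1, C7. Double bonds stand at C2-C9 and C1-C7. The two remaining ring carbons, C4 and C10, are saturated and lie opposite each other in the ring: C2 and C9 link them along one path, C7 and C1 along the other. C4 carries H4 and a dimethoxymethyl group, which is a carbon bearing one hydrogen and two methoxy groups. C10 carries H10 and a second hydrogen, which has no label and stays on C10. The two hydrogens that are lost therefore come from two different ring carbons, and they depart as the single molecule `[H][H]`. No bond of the dimethoxymethyl group is made or broken, and no ring bond breaks. The ring bonds change in order alone. C4-C2, C4-C7, C9-C10 and C10-C1, all single as drawn in the reactant, gain double-bond character, and C2-C9 and C1-C7 give up double-bond character. What is new in the product `COC(OC)[c:4]1[cH:2][cH:9][cH:10][cH:1][cH:7]1` is its benzene ring, in which C4 bears the dimethoxymethyl group as its sole substituent and C10 bears one hydrogen.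

Barriers from the reactant at its lowest located minimum, in electronic energy, in the gas phase, on geometries optimised at B3LYP-D3(BJ)/def2-SVP. At B3LYP/def2-SVP this step's barrier is 48.7 kcal/mol, at B3LYP-D3(BJ)/def2-SVP 46.1 kcal/mol: a move by -2.6 kcal/mol. Over 73 steps of the class, computed alike, that change has a median of -2.3 kcal/mol; its middle eight tenths run from -2.5 kcal/mol to -1.8 kcal/mol: this step lies under the lower end of that span. A next step of this class computed alike: its barrier at B3LYP/def2-SVP plus the class's median, give or take 0.5 kcal/mol, is what to expect at B3LYP-D3(BJ)/def2-SVP: it held in eight of ten or more of these steps. This step's own sum, 46.4 kcal/mol, misses its barrier at B3LYP-D3(BJ)/def2-SVP by 0.3 kcal/mol: within the allowance; the allowance is the longer of the span's two sides, so a step beyond the span's nearer end can still lie within the allowance; with nothing added the two barriers lie 2.6 kcal/mol apart; this step is one of the 73 steps counted.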